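`CC(C)(C)OC(=O)[CH:2]=[N+:6]=[N-:1].FC[C:5]#[CH:9]`

One change separates my two reactions: the group on C2. I write out the first one: `CC(C)(C)OC(=O)[CH:2]=[N+:6]=[N-:1].FC[C:5]#[CH:9]>>CC(C)(C)OC(=O)[C@H:2]1[N:6]=[N:1][CH:9]=[C:5]1CF`. Here C2 carries a tert-butoxycarbonyl group. Now the second: `COc1ccc([CH:2]=[N+:6]=[N-:1])cc1.FC[C:5]#[CH:9]>>COc1ccc([C@H:2]2[N:6]=[N:1][CH:9]=[C:5]2CF)cc1`. Here C2 carries a 4-methoxyphenyl group. The other molecule is `C#CCF` in both.

I read the atoms. C2 is joined to N6, and N6 to N1. In the other molecule, C5 bears the fluoromethyl group and C9 is the end carbon of the triple bond. C2-C5 forms. N1-C9 forms. C2, N6, N1, C9 and C5 then close a ring of five atoms in the product. The varied group sits directly on C2, an atom that gains a bond.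

That leaves me with open questions. What does the swap do to the barrier? What happens at C2-C5, the new bond on the atom that carries the group? What happens at N1-C9, the new bond at the other end? Where does each reaction end?

The barrier comes first, and I need the ground for it. Here the level is ωB97M-V/def2-TZVP//B3LYP-D3(BJ)/def2-SVP in the gas phase, energies are told in electronic energy and a barrier is measured from the separated molecules, save where something else is named. In the calculation, going from the tert-butoxycarbonyl member to the 4-methoxyphenyl member lowers the barrier in electronic energy above the separated molecules at ωB97M-V/def2-TZVP//B3LYP-D3(BJ)/def2-SVP in the gas phase by 3.8 kcal/mol, from 17.1 kcal/mol to 13.3 kcal/mol.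

Now I turn to the transition states. In both members the reacting atoms form a ring of five atoms. I need a measure for the new bonds. By bond order is meant the Wiberg bond order in the IAO basis, at B3LYP-D3(BJ)/def2-SVP. I take C2-C5 and N1-C9 as a pair, starting with the tert-butoxycarbonyl member. Which of the two has come further? At the transition state of the tert-butoxycarbonyl member, C2-C5 and N1-C9 are about equally far along. I put the question again for the 4-methoxyphenyl member. At the transition state of the 4-methoxyphenyl member, C2-C5 and N1-C9 are about equally far along.

Where on the path do these saddle points sit? The transition state is early in both members. Next I set the two members side by side, share by share. The two members are about the same in the mean share of their change in bond order that the two forming bonds have made, the share of its change in bond order that C2-C5 has made, the share of its change in bond order that N1-C9 has made and the synchronicity, all at the transition state.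

I move on to the end of the step, the closed ring. The calculation has it that the reaction energy in electronic energy between the separate, relaxed molecules of the two sides at ωB97M-V/def2-TZVP//B3LYP-D3(BJ)/def2-SVP in the gas phase for the 4-methoxyphenyl member, -55.8 kcal/mol, is lower than that for the tert-butoxycarbonyl member, -50.6 kcal/mol.

One check remains. I go back to the barriers, now from the method that built the geometries. The barrier in electronic energy above the separated molecules at B3LYP-D3(BJ)/def2-SVP in the gas phase for the 4-methoxyphenyl member, 10.0 kcal/mol, is lower than that for the tert-butoxycarbonyl member, 12.9 kcal/mol.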